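New bonds to make in `CC(N[CH:4](C)C)[C:9](O)=[O:6]>>CC1N[C:4](C)(C)[C:9]1(O)[OH:6]`: C4-C9 and O6-H4, while C4-H4 breaks and C9-O6 drops to a single bond. In this step, as in every member of its class, a carbon-carbon bond forms, a hydrogen-oxygen bond forms, a carbon-hydrogen bond breaks and a carbon-oxygen double bond becomes a single bond; the members are steps that start from one molecule, all from two public data sets and recomputed here. The sorting looks at the changing bonds and at which of them share an atom, at nothing beyond in the molecule; the members hold up to 10 non-hydrogen atoms.

The reactant is a single neutral amino acid with a secondary amine nitrogen between two carbon groups. One of them is an isopropyl group: its central carbon, C4, bears two methyl groups and H4. The other is a carbon with one methyl group and one hydrogen, and this carbon also holds the carboxylic acid group. C9 is the carbon of that acid group, O6 is its carbonyl oxygen, and a hydroxyl group is its second oxygen. Counted through the nitrogen and the carbon next to the acid group, C4 and C9 are three bonds apart in the drawing. H4 starts on C4 and ends on O6, an oxygen of C9. At the saddle point the reacting atoms C4, C9, O6 and H4 form a ring of four atoms.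

The product has a new four-membered ring of the nitrogen, C4, C9 and the carbon with the methyl group. C4 now bears no hydrogen, and C9 bears two hydroxyl groups.

Measured from the minimum at the reactant end of the path, the two barriers share one level, B3LYP-D3(BJ)/def2-SVP in the gas phase, which also gave geometries and harmonic frequencies; in this class one molecule passes through the saddle point. Zero-point energy is what a molecule's vibrations keep at absolute zero; a barrier takes in its change from starting point to saddle point. With zero-point energy the barrier of this step reads 82.8 kcal/mol, in electronic energy 87.7 kcal/mol: they differ by the correction, -4.9 kcal/mol. -3.5 kcal/mol is the median correction over 96 of the class's steps, and -4.5 kcal/mol to -2.6 kcal/mol holds four in five of them; the step told here lies under that range. To estimate a further step of this class, take 3.5 kcal/mol off its electronic barrier and expect to be within 1.0 kcal/mol, as for at least four in five counted steps. Applied here the rule yields 84.2 kcal/mol, the calculation 82.8 kcal/mol; that leaves 1.4 kcal/mol, which is outside the margin.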